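`CC[C:4](=[O:2])/[CH:1]=[C:8](/C)[O:9][C:5](=O)c1ccc(F)cc1`

O2-C5 has to form and O9-C5 has to break; those two bonds are where I start in `CC[C:4](=[O:2])/[CH:1]=[C:8](/C)[O:9][C:5](=O)c1ccc(F)cc1>>CC/[C:4]([O:2][C:5](=O)c1ccc(F)cc1)=[CH:1]/[C:8](C)=[O:9]`. The step drawn here, read from left to right, is a 1,5-shift of an acyl group between the two oxygens of an enol ester of a 1,3-dicarbonyl compound.

I read the left side. C5 is the carbonyl carbon of the fluorobenzoyl group, and it is bonded to O9. O9 is bonded to C8. C8 is double-bonded to C1, and C1 is joined to C4, which carries O2 as a ketone oxygen. On the right side, C5 is bonded to O2. Now the chain between the two oxygens. C4-C1 rises to a double bond. C8-O9 rises to a double bond. O2-C4 drops to a single bond. C1-C8 drops to a single bond. C4 keeps its ethyl group and C8 keeps its methyl group.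

So I have three questions. How high is the saddle point between these two structures? How far does that number move when I change the kind of energy? Where does the step end, measured from its start?

I need an energy now. What follows is electronic energy at ωB97M-V/def2-TZVP on geometries from B3LYP-D3(BJ)/def2-SVP in the gas phase wherever nothing else is named, with each barrier counted from the reactant at its lowest located minimum. I begin with the bare electronic energy, and in the calculation the step has a 16.5 kcal/mol barrier in electronic energy above the reactant at its lowest located minimum at ωB97M-V/def2-TZVP//B3LYP-D3(BJ)/def2-SVP in the gas phase. I include zero-point energy, and the step shows a 15.8 kcal/mol barrier in electronic energy with zero-point energy above the reactant at its lowest located minimum at ωB97M-V/def2-TZVP//B3LYP-D3(BJ)/def2-SVP in the gas phase. I move on to enthalpy, which comes out as a 15.4 kcal/mol barrier in enthalpy above the reactant at its lowest located minimum at ωB97M-V/def2-TZVP//B3LYP-D3(BJ)/def2-SVP in the gas phase. Free energy is next, and the harmonic treatment gives a 16.9 kcal/mol barrier in free energy (harmonic, 1 atm) above the reactant at its lowest located minimum at ωB97M-V/def2-TZVP//B3LYP-D3(BJ)/def2-SVP in the gas phase. I switch the standard state and have a 16.9 kcal/mol barrier in free energy (harmonic, 1 M) above the reactant at its lowest located minimum at ωB97M-V/def2-TZVP//B3LYP-D3(BJ)/def2-SVP in the gas phase.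

The treatment after Grimme places each vibration's entropy between that of a harmonic oscillator and that of a free rotor, the softer the vibration the closer to the rotor, while zero-point energy and enthalpy stay harmonic. With that treatment I get a 16.4 kcal/mol barrier in free energy (low modes after Grimme, 1 atm) above the reactant at its lowest located minimum at ωB97M-V/def2-TZVP//B3LYP-D3(BJ)/def2-SVP in the gas phase. I switch the standard state once more and land on a 16.4 kcal/mol barrier in free energy (low modes after Grimme, 1 M) above the reactant at its lowest located minimum at ωB97M-V/def2-TZVP//B3LYP-D3(BJ)/def2-SVP in the gas phase.

Now the end of the path. The step has a reaction energy of 0.5 kcal/mol in electronic energy between the minima at the two ends of the path at B3LYP-D3(BJ)/def2-SVP in the gas phase. It also has a reaction energy of 0.5 kcal/mol in electronic energy between the minima at the two ends of the path at ωB97M-V/def2-TZVP//B3LYP-D3(BJ)/def2-SVP in the gas phase.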